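`Fc1ccc(/[CH:6]=[S+:8]/[O-:7])cc1.FC(F)(F)[C:9]#[CH:1]`

On C6 of `Fc1ccc(/[CH:6]=[S+:8]/[O-:7])cc1` sit one hydrogen and a phenyl ring that bears a fluorine atom para to its point of attachment. C6 is double-bonded to S8, which has a formal positive charge and carries O7, which has a formal negative charge. The phenyl ring and O7 are drawn trans across that double bond. The partner, `FC(F)(F)[C:9]#[CH:1]`, is a chain of three carbons with a terminal triple bond: C1, at the end, bears one hydrogen, and C9 bears the trifluoromethyl group. In the sulfur compound the atoms that take up new bonds are C6 and O7, with S8 between them; in its partner they are the two neighbours C9 and C1.

The molecules join at both places. C6-C9 forms between the carbon that bears the aryl group and the carbon that bears the trifluoromethyl group, and O7-C1 forms between the oxygen and the terminal carbon. Two bonds form and none breaks. In the same step, C6-S8 drops to a single bond and C9-C1 drops to a double bond.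

The product is `Fc1ccc([C@@H:6]2[S:8][O:7][CH:1]=[C:9]2C(F)(F)F)cc1`, a five-membered ring with one carbon-carbon double bond and no formal charges. Going round it, one meets C6, S8, O7, C1 and C9, and then C6 again. Every group stays on the atom that carried it. C6 keeps its hydrogen and the fluorophenyl ring, and with four different neighbours it is now a stereocentre, drawn with one configuration. C1 keeps its hydrogen and is bonded to O7. C9 keeps the trifluoromethyl group, which therefore stands on the ring atom adjacent to the aryl-bearing carbon.

As drawn, this reaction is a 1,3-dipolar cycloaddition of a sulfine (a thiocarbonyl oxide) to an alkyne; a card of that class is counted over 49 such reactions that we have computed ourselves, each with a path that joins its two ends; all of them are computed here along the path that bonds the substituted carbon of the alkyne to the carbon end of the dipole, and vary in the group trans to the oxygen on the thiocarbonyl S-oxide's hydrogen-bearing carbon and in the group on the triple bond. At ωB97M-V/def2-TZVP//B3LYP-D3(BJ)/def2-SVP in the gas phase, all energies are electronic; a barrier counts from the separated molecules. The card's barriers have a median of 16.8 kcal/mol; eight of ten lie between 14.8 kcal/mol and 23.4 kcal/mol. The card's test on itself: each member is left out in turn and given the median of the others; the mean absolute error is 2.6 kcal/mol, and 53% of the estimates lie within two kcal/mol. Left out in its turn, this reaction is given 16.9 kcal/mol. The barrier from the calculation itself is 14.2 kcal/mol. This barrier lies under the lower end of the span in which eight of ten of the card's barriers lie. The estimate is 2.7 kcal/mol too high; this miss is about as large as the card's mean error, 2.6 kcal/mol. At the saddle point, C6-C9 measures 2.29 Å to 2.43 Å in eight of ten of the card's reactions, 2.35 Å by the card's estimate and 2.35 Å in the calculation; O7-C1 measures 1.92 Å to 2.09 Å in eight of ten of the card's reactions, 2.02 Å by the card's estimate and 2.01 Å in the calculation. The saddle point is early, judged by how far the bond changes have come.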